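In the step drawn as `c1ccc(O[C@H:6]2[CH:1]=[CH:7][O:8]2)cc1>>c1ccc(O/[CH:6]=[CH:1]/[CH:7]=[O:8])cc1`, a phenoxy group sits on C6, and C6 also carries one hydrogen. The step drawn here, read from left to right, is a four-electron ring opening of a 2H-oxete. The reactant is a four-membered ring of C6, C1, C7 and O8, with a double bond between C1 and C7. C6 is the one saturated ring atom and the stereocentre of the molecule, and it is bonded to two oxygens, the ring atom O8 and the phenoxy oxygen. C1 and C7 each bear one hydrogen. The bond that breaks is O8-C6, and the ring opens there. C1-C6 rises to a double bond, C7-C1 drops to a single bond, and O8-C7 rises to a double bond. The product is an open-chain unsaturated aldehyde, with C7 as the aldehyde carbon and O8 as its carbonyl oxygen. Its C1-C6 double bond is drawn E, with the phenoxy oxygen and C7 on opposite sides, and C6 is no stereocentre in this structure. All barriers rest on electronic energies from B3LYP-D3(BJ)/def2-SVP; barriers are heights above the reactant at its lowest located minimum; every structure stays as optimised in the gas phase; a solvent model changes the energy alone. For this step a barrier of 11.0 kcal/mol in the gas phase stands beside one of 10.6 kcal/mol in a conductor-like polarizable continuum model of toluene, and the shift is -0.4 kcal/mol. Taking the 318 counted steps of the class together, a median shift of -0.9 kcal/mol is found, and a span of -1.3 kcal/mol to -0.4 kcal/mol for eight of ten; this step belongs to those counted and lies at the upper edge of that span. If a further step of this class is in question, the estimate of the barrier in the conductor-like model of toluene is the value in the gas phase less 0.9 kcal/mol; the margin that goes with the estimate is 0.5 kcal/mol, the farthest that the span runs from its median; the margin is on the shift alone, not on how true the continuum model is; more than half of the median shift is margin here (0.5 kcal/mol of 0.9 kcal/mol): the direction carries to a further step, the size much less so. With this step's own numbers the rule reads 11.0 kcal/mol less 0.9 kcal/mol, or 10.1 kcal/mol; the calculation in the conductor-like model of toluene gives 10.6 kcal/mol; the two lie 0.5 kcal/mol apart, inside the margin; without the 0.9 kcal/mol of the rule the gap is 0.4 kcal/mol, the smaller of the two: here the 0.9 kcal/mol takes the estimate further off.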